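The forecaster could see the drawn structures and the bonds that change, and it could see no number of the calculation. The drawing is this: `COC(OC)[S@@+:5]([CH2-:9])[C:7](C)(C)[CH3:6]>>COC(OC)[S:5][CH3:9].C[C:7](C)=[CH2:6]`.

The step drawn here, read from left to right, is an alpha',beta elimination of a free sulfonium ylide over five centres, the ylide carbon taking the beta hydrogen, giving an alkene and a sulfide.

Read the left side atom by atom. Sulfur S5 carries a formal positive charge and three carbon groups. One is the methylene carbon C9, which carries the formal negative charge. One is the dimethoxymethyl group, a single carbon with two methoxy groups on it. The third is a tert-butyl group, joined through its central carbon C7. C6 is one of the three methyl carbons on C7, and H6 is one of the hydrogens on C6. On the right side S5 is a neutral sulfide sulfur that still holds C9 and the dimethoxymethyl group, and C9 has become a methyl carbon. C7 and C6 have left as an alkene, with the two remaining methyl groups on C7. Three bonds are drawn to change: H6-C9 forms, H6-C6 breaks and C7-S5 breaks. C6-C7 rises to a double bond.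

The forecaster reasoned that C9 would act as a base inside the molecule. It expected C9 to reach across to H6 while C7-S5 stretched and broke. It reasoned that this basic carbon would already be held next to the hydrogen it had to take. It also thought that the bond from a tertiary carbon to a positive sulfur would be weak from the start. The forecaster reasoned that the two methyl groups on C7 would help the new double bond. It expected a neutral sulfide and an alkene to lie much lower than the charged reactant. The forecaster concluded that all this should make the step easy. It expected the saddle point to come before the midpoint of the path, and it judged the transition state to be early. H6 should be only partly transferred at that point. H6-C6 should be stretched there, and H6-C9 should still be long.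

Now the calculation, beginning with the climb. For all that comes now, the level is ωB97M-V/def2-TZVP//B3LYP-D3(BJ)/def2-SVP in the gas phase, the energies are given in electronic energy and a barrier is counted from the reactant at its lowest located minimum, unless something else is named. What does a surrounding medium do to the climb? The barrier, counted from the reactant at its lowest located minimum, moves by 0.6 kcal/mol on the way from the gas phase into the SMD (solvation model based on density) continuum model of acetonitrile, at B3LYP-D3(BJ)/def2-SVP, in electronic energy: the two values count as about the same. The barrier, counted from the reactant at its lowest located minimum, moves by 0.2 kcal/mol on the way from the gas phase into the SMD (solvation model based on density) continuum model of toluene, at B3LYP-D3(BJ)/def2-SVP, in electronic energy: the two values count as about the same. How much hangs on the method? Level after level on the same structures (the saddle point and the minima on both sides, from B3LYP-D3(BJ)/def2-SVP), the barrier in electronic energy above the reactant at its lowest located minimum in the gas phase reads 10.8 kcal/mol at B3LYP-D3(BJ)/def2-SVP, 19.1 kcal/mol at M06-2X/def2-TZVP, 16.9 kcal/mol at ωB97X-D/6-311+G(d,p), 15.3 kcal/mol at ωB97X-D/def2-SVP and 19.3 kcal/mol at ωB97M-V/def2-TZVP. The blind forecast of 21.0 kcal/mol for the barrier in electronic energy above the reactant at its lowest located minimum at ωB97M-V/def2-TZVP//B3LYP-D3(BJ)/def2-SVP in the gas phase proved 1.7 kcal/mol too high, which counts as a hit. For the whole step, the calculation has a reaction energy of -32.4 kcal/mol in electronic energy between the separate, relaxed molecules of the two sides at ωB97M-V/def2-TZVP//B3LYP-D3(BJ)/def2-SVP in the gas phase.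

Now the saddle point itself, bond by bond, starting with the bond that H6 has to leave. The optimised structure runs from H6-C6 measuring 1.10 Å at the reactant end of the path to H6-C6 measuring 1.20 Å at the transition state. The forecast of 1.30 Å for H6-C6 proved 0.10 Å too long, which counts as a hit. The other side of the same hydrogen is the new bond to the ylide carbon. The computed saddle point has H6-C9 measuring 1.77 Å. The forecast of 1.48 Å for H6-C9 proved 0.29 Å too short. That leaves the bond to sulfur, which runs from C7-S5 measuring 1.97 Å at the reactant end of the path to C7-S5 measuring 2.42 Å at the transition state.

What moves as the molecule crosses the top? The saddle point has a single imaginary frequency of 346i cm-1. Of the stretching of the three forming and breaking bonds in the imaginary mode, H6-C9 makes up 78%. In the same motion, of the stretching of the three forming and breaking bonds in the imaginary mode, H6-C6 makes up 12%, and of the stretching of the three forming and breaking bonds in the imaginary mode, C7-S5 makes up 10%. The path has a single stage.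

Bond orders and charges come next. Here, the charges are IAO charges and the bond orders are of Wiberg's kind, in the IAO basis, at B3LYP-D3(BJ)/def2-SVP. The two formally charged atoms of the drawing are the place to begin. Sulfur goes from S5 with a charge of 0.59 e at the reactant end of the path to S5 with a charge of 0.38 e at the transition state. The ylide carbon goes from C9 with a charge of -0.81 e at the reactant end of the path to C9 with a charge of -0.64 e at the transition state. At the top of the climb the calculation shows H6-C6 with a bond order of 0.72 and C7-S5 with a bond order of 0.38. The new bond to hydrogen appears as H6-C9 with a bond order of 0.23, and the bond of the coming alkene as C6-C7 with a bond order of 1.20.

How far has each bond come on its way from the left side to the right? H6-C9 stands at 24% of its change in bond order, and H6-C6 stands at 26% of its change in bond order. C7-S5 stands at 45% of its change in bond order. At the transition state, H6-C6 and H6-C9 are about equally far along, and C7-S5 is further along than H6-C6 at the transition state. The three forming and breaking bonds have made 32% of their change in bond order on average at the transition state. The blind forecast that the transition state would be early holds: the saddle point is early.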